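I begin with the drawing: `C(c1ccc(c(N(C([C@@H](N)CCc2ccccc2)=O)C[CH:2]=[CH2:1])[c:3]1)N)(=O)O>>c1c(CC[C@H](N)C(N2c3c(N)ccc(C(O)=O)[c:3]3[CH2:1][CH:2]C2)=O)cccc1`. C3 is a ring carbon with an open valence and no hydrogen. I look at its two ring neighbours. One carries the carboxylic acid group. The other carries the amide nitrogen. Next to that nitrogen-bearing carbon sits a ring carbon with an amino group. The nitrogen holds two further groups. One is an acyl group, with an amino group and a phenylethyl chain on its alpha carbon. The other is the allyl group: a methylene, then C2 with one hydrogen, then C1, the terminal methylene.

Now the bonds. C1-C3 forms. Nothing breaks as drawn. C1-C2 turns into a single bond. In the product, C2 carries the open valence. I commit to that bookkeeping.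

The step is an attack of an aryl radical on an allyl group that makes a six-membered ring.

Three questions remain. How long are the two bonds at the saddle point? How large is the barrier? Where does the step finish?

I take the geometry now. The calculation places C1-C3 at 2.38 Å in the transition structure, with C1-C2 measuring 1.34 Å at the saddle point. I need references for those two lengths. The allyl double bond gives C1-C2 of length 1.32 Å at the path's start. The closed ring has C1-C3 measuring 1.51 Å at the product end of the path and C1-C2 at 1.49 Å at the product end.

Next I turn to the energy. Energies and structures were computed with a neural network potential, OrbMol v2. For everything below, barriers start from the reactant-side minimum, as gas-phase electronic energy. The closure of the ring has a barrier that comes to 2.3 kcal/mol. For the whole step I write down a reaction energy that comes to -38.8 kcal/mol from start to end of the path. A single starting conformer lies behind the barrier. The potential mimics ωB97M-V/def2-TZVPD.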